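Exam question: which bonds change in the step `O=c1o[cH:7][cH:1][cH:8][c:4]1F.C[Si](C)(C)[C:2]#[CH:5]>>C[Si](C)(C)[C:2]1=[CH:5][C@H:7]2OC(=O)[C@:4]1(F)[CH:8]=[CH:1]2`, and how high is its barrier?

Two new bonds have to be made, C4-C2 and C7-C5, and nothing has to be broken outright. The remaining changes are shifts of bonding within the two partners: C4-C8 drops to a single bond, C1-C7 drops to a single bond, C8-C1 rises to a double bond, and C2-C5 passes from the triple bond of the alkyne to the double bond of the product.

The drawn structures show where these changes fall. The pyranone `O=c1o[cH:7][cH:1][cH:8][c:4]1F` is a six-membered ring of one oxygen and five carbons: the carbonyl carbon, then C4, which bears the fluorine, then C8, C1 and C7, and C7 is joined to the ring oxygen. C4 and C7 are therefore the two ends of the four-carbon stretch C4, C8, C1, C7, and these ends take up the new bonds. In the alkyne `[CH:5]#[C:2][Si](C)(C)C`, the triple bond joins C2, which carries the trimethylsilyl group, to C5, which carries a hydrogen. As drawn, C2 bonds to C4 and C5 bonds to C7, so the carbon with silicon ends up beside the carbon with fluorine.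

The product `C[Si](C)(C)[C:2]1=[CH:5][C@@H:7]2[CH:1]=[CH:8][C@@:4]1(F)C(=O)O2` is a bridged bicycle. C4 and C7 are its two bridgeheads, and three two-atom bridges span them: C2 and C5 with their double bond, C8 and C1 with theirs, and the ester link of carbonyl carbon and ring oxygen. The ester group stays whole in this step, with the carbonyl carbon still on C4 and the ring oxygen still on C7. The new six-membered carbon ring runs through C4, C2, C5, C7, C1 and C8.

Each number in a solvent rests on single points at the gas-phase geometries, in electronic energy at B3LYP-D3(BJ)/def2-SVP, and is set against the gas phase; the barrier is counted from the complex of the two partners; up to 0.5 kcal/mol counts as about the same. For this step the calculation finds a barrier of 21.4 kcal/mol in the gas phase. For acetonitrile, the conductor-like model raises the barrier by 0.8 kcal/mol; SMD raises it by 0.4 kcal/mol: the second counts as about the same as in the gas phase. For toluene, the conductor-like model raises the barrier by 0.4 kcal/mol; SMD lowers it by 0.3 kcal/mol: both count as about the same as in the gas phase. Between the two solvents in the conductor-like model the barrier differs by 0.4 kcal/mol, which counts as about the same. Charges are IAO charges. The labelled atoms are C4, C8, C1 and C7 of the pyranone ring and C2 and C5 of the alkyne, and the bonds that change at them are C4-C2 and C7-C5, which form, and C8-C1, C4-C8, C1-C7 and C2-C5, whose order changes. Signs aside, the labelled atoms bear about as much charge at the transition state as at the reactant end of the path. Of every 100 steps computed alike whose labelled atoms bear about as much charge, signs aside, at the transition state, acetonitrile in the conductor-like model lowers the barrier in 51, leaves it about the same in 33 and raises it in 16: this step is one of the 16 with the higher barrier; in SMD acetonitrile leaves this step's barrier about the same.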